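A: Look at the left side of `C[S@:3](=O)[O:9][CH2:1][C:2](c1ccc(Br)cc1)=[CH2:4]>>C[S@@:3](=O)([CH2:4][C:2](c1ccc(Br)cc1)=[CH2:1])=[O:9]`. S3 carries a methyl group and an oxo oxygen, and it is joined through O9 to the methylene carbon C1. Next to C1 stands C2, which bears a phenyl ring with a bromine on it and is double-bonded to the terminal methylene carbon C4.

B: And on the right side, what is attached to S3?

A: S3 now holds C4 directly, and O9 has become a second oxo oxygen. The methyl group stays on S3 and the aryl ring stays on C2.

B: Then which bonds have to change?

A: C4-S3 forms and C1-O9 breaks. C2-C1 rises to a double bond, C4-C2 drops to a single bond, and O9-S3 rises to a double bond. C1 ends up as the terminal methylene, and C4 ends up as the methylene between C2 and S3.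

A: As drawn, from left to right, this step is a [2,3] rearrangement of an allyl sulfinate to an allyl sulfone.

B: Where do the structures behind any energy come from?

A: The saddle point and the minima on both sides were optimised at B3LYP-D3(BJ)/def2-SVP in the gas phase. At that saddle point the reacting atoms form a ring of five atoms. Every other level we take up is a single point on those geometries.

B: Then the questions are open. How high is the saddle point, what sign does the reaction energy carry, and how far do these numbers differ from level to level?

A: Barriers are counted from the reactant at its lowest located minimum; unless something else is named they are given in electronic energy, in the gas phase, at B3LYP-D3(BJ)/def2-SVP. For this rearrangement the calculation arrives at a barrier in electronic energy above the reactant at its lowest located minimum at B3LYP-D3(BJ)/def2-SVP in the gas phase that comes to 36.4 kcal/mol. The step also comes with a reaction energy of 4.7 kcal/mol in electronic energy between the separate, relaxed molecules of the two sides at B3LYP-D3(BJ)/def2-SVP in the gas phase.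

B: Take B3LYP/6-31G(d) next. What does that single point say?

A: It yields a barrier in electronic energy above the reactant at its lowest located minimum at B3LYP/6-31G(d)//B3LYP-D3(BJ)/def2-SVP in the gas phase that comes to 35.8 kcal/mol. Beside that barrier stands a reaction energy of 2.2 kcal/mol in electronic energy between the separate, relaxed molecules of the two sides at B3LYP/6-31G(d)//B3LYP-D3(BJ)/def2-SVP in the gas phase. In electronic energy in the gas phase, the change from B3LYP-D3(BJ)/def2-SVP to B3LYP/6-31G(d)//B3LYP-D3(BJ)/def2-SVP moves the barrier, counted from the reactant at its lowest located minimum, by 0.6 kcal/mol, which counts as about the same.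

B: Now a different name altogether, PBE0-D3(BJ)/def2-TZVP. What are its two numbers?

A: The single point delivers a barrier in electronic energy above the reactant at its lowest located minimum at PBE0-D3(BJ)/def2-TZVP//B3LYP-D3(BJ)/def2-SVP in the gas phase that comes to 30.4 kcal/mol. For the two sides it has a reaction energy of -14.5 kcal/mol in electronic energy between the separate, relaxed molecules of the two sides at PBE0-D3(BJ)/def2-TZVP//B3LYP-D3(BJ)/def2-SVP in the gas phase. In electronic energy in the gas phase, the change from B3LYP-D3(BJ)/def2-SVP to PBE0-D3(BJ)/def2-TZVP//B3LYP-D3(BJ)/def2-SVP lowers the barrier, counted from the reactant at its lowest located minimum, by 6.0 kcal/mol.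

B: That leaves ωB97X-D/def2-TZVP. What sign does its reaction energy carry, and where does its saddle point lie?

A: This single point puts the step at a barrier in electronic energy above the reactant at its lowest located minimum at ωB97X-D/def2-TZVP//B3LYP-D3(BJ)/def2-SVP in the gas phase that comes to 35.2 kcal/mol. Its figure for the two sides is a reaction energy of -13.1 kcal/mol in electronic energy between the separate, relaxed molecules of the two sides at ωB97X-D/def2-TZVP//B3LYP-D3(BJ)/def2-SVP in the gas phase. In electronic energy in the gas phase, the change from B3LYP-D3(BJ)/def2-SVP to ωB97X-D/def2-TZVP//B3LYP-D3(BJ)/def2-SVP lowers the barrier, counted from the reactant at its lowest located minimum, by 1.2 kcal/mol.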